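Two bonds have to be made in `COC[C:8]#[N+:3][CH2-:5].C[N:9]=[CH2:4]>>COC[C:8]1=[N:3][CH2:5][N:9](C)[CH2:4]1`: C8-C4 and C5-N9. C4-N9 drops to a single bond, N3-C8 drops from a triple to a double bond, and no bond is drawn as breaking outright. The partner `[CH2:4]=[N:9]C`, the same in all ten members, brings C4 and N9. The partner `[CH2-:5][N+:3]#[C:8]COC` brings C8 and C5, joined through N3, with a formal positive charge on N3 and a formal negative charge on C5. The product `COCC1=NCN(C)C1` holds a ring of five atoms, two of them nitrogen.

What differs from member to member is the group on C8. It stands directly on one of the atoms that take up a new bond, and N3 lies between it and C5. The drawings sort the members into three groups. In five, a benzene ring is joined to C8 through a ring carbon: 2-fluorophenyl, 3,5-difluorophenyl, 4-bromophenyl, 4-cyanophenyl and 4-methylphenyl, as in `[CH2-:5][N+:3]#[C:8]c1ccc(C)cc1`. In three, the group is built of carbon and hydrogen alone, without a benzene ring: propyl, isopropyl and cyclopropyl, as in `[CH2-:5][N+:3]#[C:8]C1CC1`. In the last two, one methylene stands between C8 and another element: oxygen in methoxymethyl, silicon in (trimethylsilyl)methyl, as in `[CH2-][N+]#CC[Si](C)(C)C`.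

How high is the barrier in each member, and which other quantity changes along with it? What follows is electronic energy at ωB97M-V/def2-TZVP on geometries from B3LYP-D3(BJ)/def2-SVP in the gas phase, with each barrier counted from the separated molecules, wherever nothing else is named. For the two groups with oxygen and silicon, the calculation finds that the barrier in electronic energy above the separated molecules at ωB97M-V/def2-TZVP//B3LYP-D3(BJ)/def2-SVP in the gas phase for the (trimethylsilyl)methyl member, 4.5 kcal/mol, is lower than that for the methoxymethyl member, 6.3 kcal/mol. Across the other groups, the barrier in electronic energy above the separated molecules at ωB97M-V/def2-TZVP//B3LYP-D3(BJ)/def2-SVP in the gas phase for the isopropyl member, 4.9 kcal/mol, and that for the 2-fluorophenyl member, 4.5 kcal/mol, are about the same. With the substituent opposite the ring carbon bonded to C8, the barrier in electronic energy above the separated molecules at ωB97M-V/def2-TZVP//B3LYP-D3(BJ)/def2-SVP in the gas phase for the 4-cyanophenyl member, 5.0 kcal/mol, and that for the 4-methylphenyl member, 5.0 kcal/mol, are about the same. A further pair taken across the groups gives that the barrier in electronic energy above the separated molecules at ωB97M-V/def2-TZVP//B3LYP-D3(BJ)/def2-SVP in the gas phase for the 3,5-difluorophenyl member, 5.0 kcal/mol, and that for the propyl member, 5.2 kcal/mol, are about the same. In the remaining pair, the barrier in electronic energy above the separated molecules at ωB97M-V/def2-TZVP//B3LYP-D3(BJ)/def2-SVP in the gas phase for the 4-bromophenyl member, 5.1 kcal/mol, and that for the cyclopropyl member, 5.9 kcal/mol, are about the same. Over all ten members there is a range of 1.8 kcal/mol between the lowest and the highest value of the barrier in electronic energy above the separated molecules at ωB97M-V/def2-TZVP//B3LYP-D3(BJ)/def2-SVP in the gas phase in the series.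

What does the saddle point look like? Charges are IAO charges and bond orders are Wiberg bond orders in the IAO basis, at B3LYP-D3(BJ)/def2-SVP. In this series, the transition state is early in all ten members. Do the two new bonds keep pace with each other? The optimised structure has C8-C4 at 2.35 Å and C5-N9 at 2.35 Å at the transition state of the 3,5-difluorophenyl member, and C8-C4 and C5-N9 are about equally far along at the transition state of the 3,5-difluorophenyl member. The same question put to another phenyl member meets C8-C4 at 2.36 Å and C5-N9 at 2.34 Å at the transition state of the 4-cyanophenyl member, and C8-C4 and C5-N9 are about equally far along at the transition state of the 4-cyanophenyl member. The silicon-bearing group gives C8-C4 at 2.27 Å and C5-N9 at 2.44 Å at the transition state of the (trimethylsilyl)methyl member.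

Now the ring as finished, with the group on C8 still in place. Closing it comes with a reaction energy of -68.0 kcal/mol in electronic energy between the separate, relaxed molecules of the two sides at ωB97M-V/def2-TZVP//B3LYP-D3(BJ)/def2-SVP in the gas phase for the methoxymethyl member. Next comes a reaction energy of -68.5 kcal/mol in electronic energy between the separate, relaxed molecules of the two sides at ωB97M-V/def2-TZVP//B3LYP-D3(BJ)/def2-SVP in the gas phase for the cyclopropyl member. Beside these stands a reaction energy of -69.5 kcal/mol in electronic energy between the separate, relaxed molecules of the two sides at ωB97M-V/def2-TZVP//B3LYP-D3(BJ)/def2-SVP in the gas phase for the (trimethylsilyl)methyl member. Among the phenyl members there is a reaction energy of -70.6 kcal/mol in electronic energy between the separate, relaxed molecules of the two sides at ωB97M-V/def2-TZVP//B3LYP-D3(BJ)/def2-SVP in the gas phase for the 2-fluorophenyl member. Does the reaction energy go along with the barrier here? Among the ten members, in every pair that differs in both, the lower barrier in electronic energy above the separated molecules at ωB97M-V/def2-TZVP//B3LYP-D3(BJ)/def2-SVP in the gas phase goes with the lower reaction energy between the separate, relaxed molecules of the two sides; in one further pair the barrier differs though the reaction energy does not.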